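As drawn, the two reactants are `[NH:5]=[CH2:9]` and `C#[C:3][N:1](C)C`, and the single product is `C#[C:3][NH:5][CH2:9][N:1](C)C`. N1 carries two methyl groups and is bonded to C3, one carbon of a terminal alkyne. N5 bears one hydrogen and is doubly bonded to the methylene carbon C9, which has no other substituent. To reach the product, C9-N1 forms, N5-C3 forms and N1-C3 breaks, while C9-N5 drops to a single bond. The four reacting atoms make up a ring of four atoms at the transition state.

What would one anticipate from these structures alone? The forecaster reasoned that a four-centre exchange of this kind should be electronically unfavourable. It reasoned that the bond from N1 to the alkynyl carbon should be strong, and that the lone pair on N1 would have to give up its conjugation with the triple bond to attack C9. The forecaster judged the unsubstituted imine carbon to be a weak electrophile. Some relief was expected from C3, which the forecaster thought could accept N5 through its in-plane pi system. The forecaster pictured the saddle point as a migration of the alkynyl group from N1 to N5, so that N1-C3 would be clearly stretched and N5-C3 would remain long. It judged that the old bond should be somewhat further along than the new one to N5.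

The saddle point and the energies are the RGD1 data set's: electronic energies at B3LYP-D3/TZVP in the gas phase, each side as the set optimised it, each molecule on its own. The set assigned the saddle point to this reaction with a trained classifier and reports no path followed from it at a DFT level. Bond orders (Wiberg, IAO basis) and IAO charges are ours, at B3LYP-D3(BJ)/def2-SVP on the set's geometries.

The optimised saddle point shows 1.77 Å for C9-N1 and 1.98 Å for N5-C3 and 1.46 Å for N1-C3 at the transition state. For the new bond to the alkynyl carbon, the forecast of 1.85 Å for N5-C3 was 0.13 Å too short, which counts as a hit. The forecast of 1.65 Å for N1-C3 was 0.19 Å too long. The next question is how far each bond has come in bond order. On the bond from the amine nitrogen to the methylene carbon: C9-N1 has made 55% of its change in bond order. For the other two, N5-C3 has made 32% of its change in bond order, and N1-C3 has made 21% of its change in bond order. At the transition state, N1-C3 is less advanced than C9-N1. As to the two bonds at C3, the blind forecast that N1-C3 would be further along than N5-C3 at the transition state has the numbers leaning against it: they put N5-C3 ahead, though not by enough on every measure for a firm call. Over all three, the three forming and breaking bonds have made 36% of their change in bond order on average at the transition state, and this is an early transition state.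

How high is the climb? The calculation finds a barrier above the separate reactants that comes to 48.6 kcal/mol. On this energy, the blind forecast of 55.0 kcal/mol for the barrier was 6.4 kcal/mol too high. Comparing the two sides yields a reaction energy that comes to -18.2 kcal/mol. The way back has a reverse barrier above the product that comes to 66.7 kcal/mol.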